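`[CH:5]#[N+:3][NH-:7].C[C:9](c1ncco1)=[O:4]`

Two bonds have to be made in this case, C5-O4 and N7-C9, and the drawing shows no bond lost outright; the reaction as drawn is `[CH:5]#[N+:3][NH-:7].C[C:9](c1ncco1)=[O:4]>>C[C@:9]1(c2ncco2)[NH:7][N:3]=[CH:5][O:4]1`. As drawn, from left to right, this step is a 1,3-dipolar cycloaddition of a nitrile imine to a carbonyl group. By bond order is meant the Wiberg bond order in the IAO basis, by charge the IAO charge.

On the left stands `[CH:5]#[N+:3][NH-:7]`, in which C5 carries one hydrogen and is joined to N3 by a triple bond, while N3 is joined to N7 by a single bond. N3 bears a positive formal charge, and N7, which carries one hydrogen, bears a negative one. Its partner is `C[C:9](=[O:4])c1ncco1`, in which C9 is double-bonded to O4. C9 also bears a methyl group and a ring that holds one nitrogen and one oxygen. On the right stands `C[C@:9]1(c2ncco2)[NH:7][N:3]=[CH:5][O:4]1`, which carries no formal charge as drawn. A new ring runs there through C9, N7, N3, C5 and O4. O4-C9 drops to a single bond. C5-N3 is drawn as a double bond on this side, and N3-N7 is drawn as a single bond on both sides. C9 now has four different neighbours and is drawn as a stereocentre: O4, N7, the methyl group and the ring it bore from the start.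

What the drawing leaves open is the position and the height of the transition state, and for these the path itself has to be read. Unless something else is named, an energy here is an electronic energy at B3LYP-D3(BJ)/def2-SVP in the gas phase, and a barrier is counted from the complex of the two partners.

The atoms to look at are C5 and O4, and N7 and C9. At 26% of the stretch of the path in which the bonds change the electronic energy at B3LYP-D3(BJ)/def2-SVP in the gas phase is 12.0 kcal/mol above the complex of the two partners, with C5-O4 at 2.15 Å (bond order 0.17), N7-C9 at 2.36 Å (0.16).

Where does the transition state lie? The transition state lies at 39% of the stretch of the path in which the bonds change, and judged by how far the bond changes have come, the transition state is early. How high does it stand? The calculation gives a barrier in electronic energy above the complex of the two partners at B3LYP-D3(BJ)/def2-SVP in the gas phase that comes to 13.5 kcal/mol, alongside a barrier in electronic energy above the complex of the two partners at ωB97M-V/def2-TZVP//B3LYP-D3(BJ)/def2-SVP in the gas phase that comes to 13.6 kcal/mol. The path runs in one stage.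

Further along, the atoms to read are again C5 and O4, and N7 and C9. At 98% of the stretch of the path in which the bonds change the electronic energy at B3LYP-D3(BJ)/def2-SVP in the gas phase is 31.2 kcal/mol below the complex of the two partners, with C5-O4 at 1.39 Å (bond order 1.01), N7-C9 at 1.65 Å (0.87). The point at 98% of that stretch is not the path's end: its energy stands 7.1 kcal/mol above the minimum at the product end of the path. The step comes out with a -38.3 kcal/mol reaction energy in electronic energy between the minima at the two ends of the path at B3LYP-D3(BJ)/def2-SVP in the gas phase. B3LYP-D3(BJ)/def2-SVP puts this step's reaction energy too high: on the same geometries ωB97M-V/def2-TZVP gives -47.7 kcal/mol.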